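Look at the two structures the way the forecaster did, with nothing else to hand. The forecaster thought at once of a cycloaddition in which a three-atom unit closes across a triple bond. To keep the names straight, partner A is `C[N-:6][N+:9]#[C:5]C(F)(F)F`, which bears C5, N6 and N9, and partner B is `[CH:1]#[C:3]B(OC)OC`, which bears C1 and C3. What has to happen as drawn? C5-C3 forms and N6-C1 forms, so a five-membered ring with two neighbouring nitrogen atoms closes. The trifluoromethyl group stands on C5, the methyl group on N6, and the boron with its two methoxy groups on C3, while C1 carries only a hydrogen.

How did the reasoning go on from there? The forecaster reasoned that the trifluoromethyl group would pull electron density out of the three-atom unit and make it the electrophilic partner. It reasoned that the boron group would polarise the triple bond, and, mistakenly, that the empty orbital of the alkyne should weigh on C3 through the boron p orbital (such a π acceptor in fact puts the larger weight on the far carbon, C1). The strongest interaction was therefore expected between C5 and C3, and that contact should be the tighter of the two at the saddle point. The nitrogen-carbon contact was expected to be the more open one. On the energy, the forecaster argued that a reactive three-atom unit should keep the climb from the pre-reaction complex small, and that the boron-bearing alkyne would offer no special acceleration. It pictured the alkyne as only slightly bent and the three-atom unit as still close to linear, so the saddle point was expected to lie early on the path.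

Now you can turn to the calculation, and geometry comes before energy. Where do the two carbon atoms stand at the saddle point? The optimised structure has C5-C3 at 2.44 Å at the transition state. The forecast of 2.22 Å for C5-C3 was 0.22 Å too short. And the nitrogen end? There the same structure shows N6-C1 at 2.27 Å. For that second distance, the forecast of 2.48 Å for N6-C1 was 0.21 Å too long. To see where these contacts are heading, note that the ring ends with C5-C3 at 1.43 Å at the product end of the path and N6-C1 at 1.36 Å.

What moves in the mode that carries the system over the top? The saddle point has a single imaginary frequency of 316i cm-1, and of the stretching of the two forming bonds in the imaginary mode, N6-C1 makes up 62%.

How high is the climb? A word on conventions is needed here: the level is ωB97M-V/def2-TZVP//B3LYP-D3(BJ)/def2-SVP in the gas phase and the energies are given in enthalpy, unless something else is named; a barrier is counted from the complex of the two partners. Counted in that way, the calculation gives a barrier of 10.7 kcal/mol in enthalpy above the complex of the two partners at ωB97M-V/def2-TZVP//B3LYP-D3(BJ)/def2-SVP in the gas phase. The blind forecast of 12.0 kcal/mol for the barrier in enthalpy above the complex of the two partners at ωB97M-V/def2-TZVP//B3LYP-D3(BJ)/def2-SVP in the gas phase was 1.3 kcal/mol too high, which counts as a hit. On the other side of the saddle point stands a -105.1 kcal/mol reaction energy in enthalpy between the minima at the two ends of the path at ωB97M-V/def2-TZVP//B3LYP-D3(BJ)/def2-SVP in the gas phase.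

One question is left for you: how much bonding is already in place at the top? For this you need to know that the charges are IAO charges and the bond orders are of Wiberg's kind, in the IAO basis, at B3LYP-D3(BJ)/def2-SVP. In these terms the bond order of C5-C3 at the transition state, 0.19, and that of N6-C1, 0.23, are about the same. Set against the finished ring, the two forming bonds have made 16% of their change in bond order on average at the transition state. The triple bond of partner B appears as C3-C1 with a bond order of 2.61, and partner A has given up 0.05 e of charge at the transition state. As to the place of the saddle point on the path, the blind forecast that the transition state would be early holds: this is an early transition state.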